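The forecaster thought first of two ketenes on one page. On that page stands `CC=[C:3]=[O:1].CC(C)(C)[CH:8]=[C:6]=O>>C/C=[C:3]1\[O:1][C:6](=O)[C@H:8]1C(C)(C)C`. The step drawn here, read from left to right, is a [2+2] cycloaddition of two ketenes to a 4-alkylidene beta-lactone (the diketene type). Partner A is `CC=[C:3]=[O:1]`, which bears O1 and C3, and partner B is `CC(C)(C)[CH:8]=[C:6]=O`, which bears C6 and C8.

In partner A, C3 is the central carbon of the ketene, with O1 on one side and the methyl-bearing carbon on the other. In partner B, C6 is the central carbon, and C8 is the end carbon, the one that carries the tert-butyl group and a hydrogen. The product carries a four-membered ring. Its new bonds are C8-C3 and C6-O1. C8-C6 drops to a single bond, and so does C3-O1. C6 keeps a carbonyl oxygen, and C3 keeps a double bond to the carbon that bears the methyl group. The tert-butyl group and the methyl group stay where they are drawn, on C8 and on the carbon next to C3. No bond to hydrogen is made or broken in the drawing.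

The forecaster reasoned that the end carbon C8 should act as the nucleophile and attack the central carbon C3, which it judged electrophilic. It reasoned that O1 would close onto C6 only afterwards. The forecaster argued that the tert-butyl group on C8 should hinder the approach of the two ketenes. It concluded that this hindrance would push the barrier toward the top of the range it had in mind. For the saddle point the forecaster expected C8-C3 to be the bond that carries the reaction, so it should already be partly made. C6-O1 should stay long and hardly formed at that point. The forecaster assumed that the step would release a good deal of heat. With one bond partly formed and the other hardly started, it reasoned that the transition state should come early. It also expected the geometry to look closer to two approaching ketenes than to the ring.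

Now to the calculation, beginning with the orbitals of the two molecules before they touch. Partner A has the HOMO of partner A at -6.2 eV at B3LYP-D3(BJ)/def2-SVP and the LUMO of partner A at -1.0 eV at B3LYP-D3(BJ)/def2-SVP. Partner B comes with the HOMO of partner B at -6.2 eV at B3LYP-D3(BJ)/def2-SVP and the LUMO of partner B at -1.0 eV at B3LYP-D3(BJ)/def2-SVP. Crossing over from one partner to the other, the gap from the HOMO of partner A to the LUMO of partner B at B3LYP-D3(BJ)/def2-SVP, 5.3 eV, and the gap from the HOMO of partner B to the LUMO of partner A at B3LYP-D3(BJ)/def2-SVP, 5.2 eV, are about the same.

The height of the climb comes next, and barriers are counted from the separated molecules; unless something else is named they are given in enthalpy, in the gas phase, at ωB97X-D/def2-TZVP//B3LYP-D3(BJ)/def2-SVP. The calculation gives a barrier in enthalpy above the separated molecules at ωB97X-D/def2-TZVP//B3LYP-D3(BJ)/def2-SVP in the gas phase that comes to 20.9 kcal/mol. The blind forecast of 30.0 kcal/mol for the barrier in enthalpy above the separated molecules at ωB97X-D/def2-TZVP//B3LYP-D3(BJ)/def2-SVP in the gas phase lies 9.1 kcal/mol over the calculated value. For the step as a whole, the balance is a reaction energy of -29.5 kcal/mol in enthalpy between the separate, relaxed molecules of the two sides at ωB97X-D/def2-TZVP//B3LYP-D3(BJ)/def2-SVP in the gas phase.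

Back to the geometry at the top of the climb, one new bond at a time. Two lengths frame the bond from C8 to C3: C8-C3 at 1.51 Å at the product end of the path and C8-C3 at 1.76 Å at the transition state. The forecast of 2.00 Å for C8-C3 is 0.24 Å longer than the calculated value. The closing bond from O1 to C6 comes with C6-O1 at 1.39 Å at the product end of the path and C6-O1 at 2.41 Å at the transition state. The forecast of 2.50 Å for C6-O1 is 0.09 Å longer than the calculated value and counts as a hit.

Lengths leave the electrons out of it. On the measures for that, bond orders are Wiberg bond orders in the IAO basis and charges are IAO charges, at B3LYP-D3(BJ)/def2-SVP. How much charge crosses between the ketenes? Partner A has taken up 0.43 e of charge at the transition state, and partner B has given up 0.43 e of charge at the transition state. On the atoms of the closing bond, the calculation has a charge of -0.29 e on O1 at the reactant end of the path and a charge of -0.53 e on O1 at the transition state. Its carbon, C6, shows a charge of 0.41 e on C6 at the reactant end of the path and a charge of 0.54 e on C6 at the transition state. Across the other new bond, C3 shows a charge of 0.41 e on C3 at the reactant end of the path and a charge of 0.29 e on C3 at the transition state, and C8 stands with a charge of -0.36 e on C8 at the reactant end of the path and a charge of -0.23 e on C8 at the transition state.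

Turning to the bonds themselves, the saddle structure has C8-C3 with a bond order of 0.60 and C6-O1 with a bond order of 0.13. The two bonds drawn double in the ketenes stand at C8-C6 with a bond order of 1.27 and C3-O1 with a bond order of 1.50. C8-C3 stands at 61% of its change in bond order, and C6-O1 stands at 13% of its change in bond order. The two forming bonds have made 37% of their change in bond order on average. The path runs in one stage. Where does the saddle point sit along the way? The blind forecast that the transition state would be early holds: the saddle point is early.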